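Start with the drawn structures. The methyl member is `C/[CH:1]=[C:2](\N)[CH:5](C)[CH:4]=O` and the hydrogen member is `C/[CH:1]=[C:2](\N)[CH2:5][CH:4]=O`. Both carry an amino group on C2, a methyl group on C1 and a formyl group whose carbon is C4. In the step, C5-C1 forms, C2-C4 forms and C5-C4 breaks, and the product holds a three-membered ring of C1, C2 and C5, as in `C[CH:1]1[CH:5](C)[C:2]1(N)[CH:4]=O`. The one change sits on C5 itself, an atom that takes on one bond and gives up another: a methyl group there in one member, a hydrogen in the other.

The forecaster reasoned that C5 would be partly unbonded on both sides at the top of the path. It reasoned that an alkyl group should stabilise such a carbon and should also weaken the bond to the formyl carbon in the starting material. The forecaster thought that the neighbouring substituents would push back somewhat, but that this cost would come mostly at the product end. The forecaster expected the methyl member to have the lower barrier, by a small margin.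

For the energies, barriers are counted from the minimum at the reactant end of the path; unless something else is named they are given in electronic energy, in the gas phase, at ωB97M-V/def2-TZVP//B3LYP-D3(BJ)/def2-SVP. On the ordering of the two, the blind forecast that the methyl member would have the lower barrier holds: the barrier in electronic energy above the minimum at the reactant end of the path at ωB97M-V/def2-TZVP//B3LYP-D3(BJ)/def2-SVP in the gas phase for the methyl member, 68.4 kcal/mol, is lower than that for the hydrogen member, 69.7 kcal/mol. Put as a difference, the barrier in electronic energy above the minimum at the reactant end of the path at ωB97M-V/def2-TZVP//B3LYP-D3(BJ)/def2-SVP in the gas phase of the methyl member lies 1.3 kcal/mol below that of the hydrogen member. As for the size of that gap, the blind forecast of 2.0 kcal/mol for the gap by which the methyl member would lie below the other, both barriers taken in electronic energy above the minimum at the reactant end of the path at ωB97M-V/def2-TZVP//B3LYP-D3(BJ)/def2-SVP in the gas phase, came out 0.7 kcal/mol too large, which counts as a hit.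

Now the two transition states, in each of which the reacting atoms form a ring of four atoms. For what follows, charges are IAO charges and bond orders are Wiberg bond orders in the IAO basis, at B3LYP-D3(BJ)/def2-SVP. The bond to ask about at once is the new one at C5. In the optimised structures, C5-C1 at the transition state of the hydrogen member, 2.17 Å, is shorter than that bond at the transition state of the methyl member, 2.26 Å. Within the methyl member, at the transition state of the methyl member, C2-C4 is further along than C5-C1, and C5-C1 is further along than C5-C4 at the transition state of the methyl member. Turning to the hydrogen member, at the transition state of the hydrogen member, C2-C4 is further along than C5-C1, and at the transition state of the hydrogen member, C5-C4 is less advanced than C5-C1. On the position along the path, the transition state is early in both members.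

Next come the charges on the two ends of the new ring bond. At the substituted carbon, the charge on C5 at the transition state of the hydrogen member, -0.20 e, is more negative than that at the transition state of the methyl member, -0.02 e. At its partner, the charge on C1 at the transition state of the hydrogen member, -0.10 e, is more positive than that at the transition state of the methyl member, -0.13 e. Elsewhere in the reacting ring, the two members are about the same in the C2-C4 distance, the C5-C4 distance, the charge on C4 and the charge on C2, all at the transition state. Where the step ends, the reaction energy in electronic energy between the minima at the two ends of the path at ωB97M-V/def2-TZVP//B3LYP-D3(BJ)/def2-SVP in the gas phase for the hydrogen member, 5.4 kcal/mol, and that for the methyl member, 5.9 kcal/mol, are about the same.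

Which C5-C1 distance goes with which barrier in this pair?

In this pair the lower barrier in electronic energy above the minimum at the reactant end of the path at ωB97M-V/def2-TZVP//B3LYP-D3(BJ)/def2-SVP in the gas phase goes with the longer C5-C1 distance at the transition state.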